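`CC[C@@H:3](CC(=O)OC)[C:7](=O)[CH:5]=[N+:1]=[N-:4]>>CC[C@@H:3](CC(=O)OC)[CH:5]=[C:7]=O.[N:1]#[N:4]`

`CC[C@@H:3](CC(C)C)[C:7](=O)[CH:5]=[N+:1]=[N-:4]>>CC[C@@H:3](CC(C)C)[CH:5]=[C:7]=O.[N:1]#[N:4]`

As drawn, from left to right, either reaction is a Wolff rearrangement.

The single change between the two structures is one group on C3: a (methoxycarbonyl)methyl group in the (methoxycarbonyl)methyl member, an isobutyl group in the isobutyl member. The first group is a methylene carbon bearing a methyl ester, the second a methylene carbon bearing a carbon with two methyl groups. Apart from that group, the two reactants are drawn alike. C3 is a stereocentre that also carries an ethyl group and a hydrogen, and it is bonded to C7, the carbon of a ketone. C7 is bonded in turn to C5, a diazo carbon with one hydrogen, and C5 carries the chain of N1 and N4, with a formal positive charge on N1 and a formal negative charge on N4. Each reactant is a diazo ketone. In both reactions C3-C5 forms, C3-C7 breaks and C5-N1 breaks, and C7-C5 rises to a double bond and N1-N4 to a triple bond. The changed group stands directly on C3, an atom that gains one bond and loses another, and it is carried along intact from C7 to C5. Each reaction gives two products: a ketene, in which C5 bears C3 and C7 keeps its oxygen, and dinitrogen, formed from N1 and N4.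

A gap is called only where it is larger than 1.0 kcal/mol; both kinds of energy rest on the geometries computed at B3LYP-D3(BJ)/def2-SVP, and the harmonic frequencies are computed there too; the numbers compared are barriers at B3LYP-D3(BJ)/def2-SVP in the gas phase; a barrier means, for both members, the height above the reactant at its lowest located minimum; for the free energies every molecule counts as an ideal gas at 1 atm and 298.15 K.

For the (methoxycarbonyl)methyl member the barrier in electronic energy is 41.9 kcal/mol, for the isobutyl member it is 41.8 kcal/mol, a gap of 0.1 kcal/mol: too close to call.

The (methoxycarbonyl)methyl member's barrier stands at 36.7 kcal/mol and the isobutyl member's at 38.2 kcal/mol in free energy; the (methoxycarbonyl)methyl member's is the lower by 1.5 kcal/mol.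

The change from electronic energy to free energy moves the (methoxycarbonyl)methyl member's barrier by -5.2 kcal/mol and the isobutyl member's by -3.6 kcal/mol; with its sign, as the isobutyl member's barrier less the (methoxycarbonyl)methyl member's, the gap reads -0.1 kcal/mol and then +1.5 kcal/mol: a move of 1.6 kcal/mol.

Taking the counted pairs of the class together, 65 pairs of 69 reactions, 5.0 kcal/mol is the median size of a barrier's move and 1.0 kcal/mol that of a gap's; eight of ten gaps move by 1.9 kcal/mol or less; 24 of the pairs have a gap that is called in electronic energy: in free energy the order is kept in 16 of these, turned round in 1 and too close to call in 7; this pair is one of those counted.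

Where a further pair of the class comes in, the gap in free energy is usually found within 1.9 kcal/mol of the gap in electronic energy; the barriers themselves move at least twice as far: 5.0 kcal/mol in the median against 1.0 kcal/mol; the 1.9 kcal/mol comes from the spread of the gaps' moves and says nothing of the error of the harmonic treatment.

With 1.6 kcal/mol, the move of this pair's gap lies within the allowance of 1.9 kcal/mol; in electronic energy the two are too close to call; in free energy the (methoxycarbonyl)methyl member has the lower barrier.

How often such an estimate holds was counted on some computed cases of the class; for further cases it may hold less often.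

With the geometries unchanged, a better level, ωB97M-V/def2-TZVP, gives electronic barriers of 31.4 kcal/mol for the (methoxycarbonyl)methyl member and 33.7 kcal/mol for the isobutyl member. By those values the (methoxycarbonyl)methyl member has the lower barrier.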